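The reactant `C[C@H:6]1[O:4][CH:7]=[C:3]1CC#N` is a four-membered ring with one oxygen in it. C6 carries a methyl group and a hydrogen. C3 carries a cyanomethyl group and C7 carries a hydrogen, and these two carbons are the ends of the ring double bond. O4 links C6 to C7.

The product is `C/[CH:6]=[C:3](\CC#N)[CH:7]=[O:4]`. As drawn, from left to right, this step is a four-electron ring opening of a 2H-oxete.

Reading the two drawings against each other, O4-C6 breaks. O4-C7 rises to a double bond, C3-C6 rises to a double bond, and C7-C3 drops to a single bond. The chain that results has O4 as a carbonyl oxygen on C7, while C6, still with its methyl group and hydrogen, is now joined to C3 by the double bond. The cyano group stands one methylene away from C3 on both sides of the arrow, and none of its bonds changes as drawn.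

How far has O4-C6 stretched at the saddle point? The calculation has O4-C6 measuring 1.48 Å at the reactant end of the path, and then O4-C6 measuring 2.00 Å at the transition state.

How far has each of the four bonds moved by that point? By bond order is meant the Wiberg bond order in the IAO basis, by charge the IAO charge, at B3LYP-D3(BJ)/def2-SVP. The breaking bond appears as O4-C6 with a bond order of 0.50 at the transition state, and O4-C6 has covered 48% of the way to its product bond order. The other three are O4-C7 with a bond order of 1.40, C3-C6 with a bond order of 1.22 and C7-C3 with a bond order of 1.48.

Where does this structure lie between the two ends of the path, and do the bonds change in one go or in separate parts? The saddle point is central, and along the path the bonds change in one stage.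

Does charge shift between the two atoms that part? The ends of the breaking bond carry O4 with a charge of -0.37 e at the reactant end of the path and C6 with a charge of 0.12 e. Next come O4 with a charge of -0.42 e at the transition state and C6 with a charge of 0.11 e.

That leaves the energy: how high is the climb to the saddle point, and where does the step end? The level is ωB97M-V/def2-TZVP//B3LYP-D3(BJ)/def2-SVP in the gas phase and the energies are given in electronic energy, unless something else is named; a barrier is counted from the minimum at the reactant end of the path. The climb comes out as a 27.0 kcal/mol barrier in electronic energy above the minimum at the reactant end of the path at ωB97M-V/def2-TZVP//B3LYP-D3(BJ)/def2-SVP in the gas phase. The step ends with a reaction energy of -21.8 kcal/mol in electronic energy between the minima at the two ends of the path at ωB97M-V/def2-TZVP//B3LYP-D3(BJ)/def2-SVP in the gas phase.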